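`C[N+:6](=[CH2:4])[N-:5]C(=O)C(F)(F)F.C[CH:7]=[CH2:1]`

Question: what does the group on C7 of the alkene do to the barrier and to the transition state of the ring closure `C[N+:6](=[CH2:4])[N-:5]C(=O)C(F)(F)F.C[CH:7]=[CH2:1]>>C[N:6]1[CH2:4][C@@H:7](C)[CH2:1][N:5]1C(=O)C(F)(F)F`?

The single change is that group: a methyl group in `[CH2:1]=[CH:7]C`, the methyl member, and a methoxy group in `[CH2:1]=[CH:7]OC`, the methoxy member. The other reactant, `C[N+:6](=[CH2:4])[N-:5]C(=O)C(F)(F)F`, is the same in both. Its methylene carbon C4 is double-bonded to N6, and N6 is joined to N5, which carries the negative formal charge and the trifluoroacetyl group. In the alkene, C7 is double-bonded to the methylene carbon C1. C4-C7 forms and N5-C1 forms in the same step, while C4-N6 drops to a single bond and C7-C1 drops to a single bond. The product of the methyl member, `C[C@@H:7]1[CH2:4][N:6](C)[N:5](C(=O)C(F)(F)F)[CH2:1]1`, has a five-membered ring. The varied group sits directly on a reacting atom, C7, and C1 is the neighbour of that atom.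

Three questions are open. How high is the barrier with each group? How long is each new bond at the transition state? Where does each step end?

Now the barrier. The level is ωB97M-V/def2-TZVP//B3LYP-D3(BJ)/def2-SVP in the gas phase, the energies are given in electronic energy and a barrier is counted from the separated molecules, unless something else is named. In the calculation, from the methyl member to the methoxy member the barrier in electronic energy above the separated molecules at ωB97M-V/def2-TZVP//B3LYP-D3(BJ)/def2-SVP in the gas phase goes up by 4.7 kcal/mol, from 13.1 kcal/mol to 17.8 kcal/mol.

Next come the transition states. The group stands on C7. The next bond to ask about is C4-C7, the new bond at that atom. The optimised structures give this contrast: C4-C7 at the transition state of the methyl member, 2.20 Å, is longer than that bond at the transition state of the methoxy member, 2.11 Å. The new bond at the neighbouring atom C1 runs to N5. For this bond, N5-C1 at the transition state of the methoxy member, 2.25 Å, is shorter than that bond at the transition state of the methyl member, 2.29 Å.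

The following question concerns bond orders: the bond orders are of Wiberg's kind, in the IAO basis, at B3LYP-D3(BJ)/def2-SVP. How far have the two forming bonds come, and how evenly do they change? The two members are about the same in the mean share of their change in bond order that the two forming bonds have made and the synchronicity, all at the transition state. Where on the path do the saddle points lie? The transition state is early in both members.

The methoxy member ends in the ring `CO[C@H]1CN(C)N(C(=O)C(F)(F)F)C1`. For the energy of the whole step, the reaction energy in electronic energy between the separate, relaxed molecules of the two sides at ωB97M-V/def2-TZVP//B3LYP-D3(BJ)/def2-SVP in the gas phase for the methoxy member, -43.1 kcal/mol, is higher than that for the methyl member, -45.2 kcal/mol. A second computed pair of barriers completes the energies: the barrier in electronic energy above the separated molecules at B3LYP-D3(BJ)/def2-SVP in the gas phase for the methoxy member, 11.2 kcal/mol, is higher than that for the methyl member, 6.6 kcal/mol.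

Does the barrier go along with the C4-C7 distance in this pair?

In this pair the lower barrier in electronic energy above the separated molecules at ωB97M-V/def2-TZVP//B3LYP-D3(BJ)/def2-SVP in the gas phase goes with the longer C4-C7 distance at the transition state.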